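`Cl[c:1]1o[cH:7][cH:3][cH:4]1.FC[CH:8]=[O:2]`

Let us put the ring on the board: six reacting atoms, C1, C4, C3 and C7 from one molecule, C8 and O2 from the other, in the reaction drawn as `Cl[c:1]1o[cH:7][cH:3][cH:4]1.FC[CH:8]=[O:2]>>FC[C@@H:8]1[C@@H:7]2O[C@@:1](Cl)([CH:4]=[CH:3]2)[O:2]1`. The chlorine stands on C1, and the ring carrying it, `Cl[c:1]1[cH:4][cH:3][cH:7]o1`, is the same in both members. C7-C8 forms and C1-O2 forms. C8-O2 drops to a single bond, C7-C3 and C4-C1 drop to single bonds, and C3-C4 rises to a double bond. Both members have an exo transition state.

Now the one change. In the fluoro member the aldehyde is `FC[CH:8]=[O:2]`: C8 carries a methylene, and that methylene carries a fluorine. In the difluoromethyl member the aldehyde is `FC(F)C[CH:8]=[O:2]`: the methylene on C8 carries a difluoromethyl group in place of the fluorine. The exchange happens on the methylene, outside the ring of reacting atoms, and that methylene stands next to the reacting atom C8. No atom of the exchanged group makes or breaks a bond in this step.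

What does an exchange at that distance do to the barrier? Does it touch the new bond at C8, or the new bond at the other end of the ring as well? And where does the step end?

We need a convention for the energies: unless something else is named, an energy here is an electronic energy at ωB97M-V/def2-TZVP on geometries from B3LYP-D3(BJ)/def2-SVP in the gas phase and a barrier is counted from the separated molecules. In the calculation, from the fluoro member to the difluoromethyl member the barrier in electronic energy above the separated molecules at ωB97M-V/def2-TZVP//B3LYP-D3(BJ)/def2-SVP in the gas phase goes up by 1.8 kcal/mol, from 20.1 kcal/mol to 21.9 kcal/mol.

Turning to the transition states of the two members, we need a second convention: the bond orders are of Wiberg's kind, in the IAO basis, at B3LYP-D3(BJ)/def2-SVP. The exchanged group hangs on the methylene at C8. The bond to ask about next is C7-C8, and then C1-O2 at the other end of the ring. Which of the two has come further in each member? At the transition state of the fluoro member, C7-C8 is further along than C1-O2, and at the transition state of the difluoromethyl member, C7-C8 is further along than C1-O2.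

How much of its change has each bond made, and how evenly do the two bonds move? The two members are about the same in the mean share of their change in bond order that the two forming bonds have made, the share of its change in bond order that C7-C8 has made, the share of its change in bond order that C1-O2 has made and the synchronicity, all at the transition state. And where on the path does the saddle point stand? The transition state is central in both members.

Now the ends of the two paths. The fluoro member closes to `FC[C@H]1O[C@]2(Cl)C=C[C@H]1O2`, the difluoromethyl member to `FC(F)C[C@@H]1O[C@@]2(Cl)C=C[C@@H]1O2`. For these two products, the reaction energy in electronic energy between the separate, relaxed molecules of the two sides at ωB97M-V/def2-TZVP//B3LYP-D3(BJ)/def2-SVP in the gas phase for the fluoro member, -4.2 kcal/mol, is lower than that for the difluoromethyl member, -3.0 kcal/mol.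

Last on the board stands the pair of barriers from the calculation that gave the geometries: the barrier in electronic energy above the separated molecules at B3LYP-D3(BJ)/def2-SVP in the gas phase for the difluoromethyl member, 20.3 kcal/mol, is higher than that for the fluoro member, 17.7 kcal/mol.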